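`Fc1ccccc1[C:9]#[N+:6][S-:2].FC(F)[C:1]#[CH:3]>>Fc1ccccc1-[c:9]1[n:6][s:2][c:1](C(F)F)[cH:3]1`

`Fc1ccccc1[C:9]#[N+:6][S-:2].COC[C:1]#[CH:3]>>COC[c:1]1[s:2][n:6][c:9](-c2ccccc2F)[cH:3]1`

One class holds both reactions shown: taken from left to right as drawn, either one is a 1,3-dipolar cycloaddition of a nitrile sulfide to an alkyne.

The difluoromethyl member and the methoxymethyl member share one molecule on the left-hand side: the nitrile sulfide, a chain of C9, N6 and S2 with an ortho-fluorophenyl group on C9, a triple bond C9-N6, a formal positive charge on N6 and a formal negative charge on S2. The other molecule on the left-hand side of each reaction is a terminal alkyne, with a triple bond C3-C1 and a hydrogen on C3. The right-hand side of each reaction is a single neutral molecule built on a five-membered ring. That ring runs from S2 through N6, C9, C3 and C1 back to S2. Two bonds form, the same two in both members: C9-C3 and S2-C1. The two triple bonds of the left-hand side are gone, while C9 and N6, like C3 and C1, remain neighbours in the ring. The formal charges on N6 and S2 are gone as well. The one group that is changed stands on C1: in the difluoromethyl member a carbon bearing two fluorines and a hydrogen, in the methoxymethyl member a methylene carbon bearing a methoxy oxygen. On both sides, that carbon is bonded directly to C1, an atom whose bonds change: an alkyne carbon on the left-hand side, the ring carbon between S2 and C3 on the right-hand side.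

Lower means more negative or less positive, and a lower member is named only where the two differ by more than 1.0 kcal/mol; neither kind of energy has structures of its own: structures and harmonic frequencies are those of B3LYP-D3(BJ)/def2-SVP; either member's reaction energy is a difference between the separate, relaxed molecules of the two sides: right-hand side less left-hand side; the four reaction energies are computed at B3LYP-D3(BJ)/def2-SVP for the gas phase; each free energy is that of ideal gases at 1 atm and 298.15 K; where two molecules become one, the free motion of two is traded for vibration in one, and the entropy so lost puts the reaction energy in free energy above the electronic one.

Taken in electronic energy, the reaction energy is -84.4 kcal/mol in the difluoromethyl member's case and -83.3 kcal/mol in the methoxymethyl member's: a difference of 1.1 kcal/mol, and the difluoromethyl member lies lower.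

The reaction energies in free energy are -67.5 kcal/mol (the difluoromethyl member) and -65.6 kcal/mol (the methoxymethyl member), so that the difluoromethyl member lies 1.9 kcal/mol lower.

The difference, the methoxymethyl member's reaction energy less the difluoromethyl member's, is itself a reaction energy: that of a formal exchange, the methoxymethyl member's reaction run forwards and the difluoromethyl member's run backwards.

On going from electronic energy to free energy the reaction energy of the difluoromethyl member shifts by +16.9 kcal/mol, the one of the methoxymethyl member by +17.7 kcal/mol; the difference between the two changes by 0.8 kcal/mol, from +1.1 kcal/mol to +1.9 kcal/mol.

Within the class (363 counted pairs from 281 reactions), this change of the kind of energy shifts a reaction energy by 16.9 kcal/mol and the difference within a pair by 0.3 kcal/mol, median sizes; in eight pairs out of ten the difference changes by at most 0.8 kcal/mol; a lower member is named in electronic energy in 186 pairs; in free energy that member stays lower in 170, gives way in none, and the call is too close in 16; this pair is part of that count.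

If a further pair from the class is to be judged, the difference in free energy can be put equal to the one in electronic energy, a rule that is off by 0.8 kcal/mol or less eight times out of ten; the lower member stays the lower in 170 of 186 pairs that can be ranked; the 0.3 kcal/mol of a difference compares with 16.9 kcal/mol for a reaction energy on its own: at least double; whether the harmonic treatment is right in itself, these counts do not say.

This pair: a change of 0.8 kcal/mol in the difference, within the 0.8 kcal/mol that covers eight pairs in ten; in electronic energy as in free energy, the lower reaction energy belongs to the difluoromethyl member.

How often such an estimate holds was counted on some computed cases of the class; for further cases it may hold less often.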